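`O=[C:11]1[C@H:10]2[CH:4]=[CH:7][C@@:6](c3ccccc3)([O:8]1)[CH:5]=[C:2]2CO>>O=[C:11]=[O:8].OC[c:2]1[cH:10][cH:4][cH:7][c:6](-c2ccccc2)[cH:5]1`

`O=[C:11]1[C@@H:10]2[CH:4]=[CH:7][C@:6](C(F)(F)F)([O:8]1)[CH:5]=[C:2]2CO>>O=[C:11]=[O:8].OC[c:2]1[cH:10][cH:4][cH:7][c:6](C(F)(F)F)[cH:5]1`

Read from left to right, both reactions drawn here are of one class: each is a retro-Diels-Alder loss of carbon dioxide from the bicyclic adduct of a 2-pyrone and an alkyne.

One group separates the two structures: C6 carries a phenyl group in the phenyl member and a trifluoromethyl group in the trifluoromethyl member. The rest of the drawing is common to both reactants. Each reactant is a bicyclic lactone with C6 and C10 as its bridgeheads, joined by three bridges of two atoms each: the lactone bridge of C11 and O8, the alkene bridge of C4 and C7, and the alkene bridge of C2 and C5. C10 carries a hydrogen, and C2 carries a hydroxymethyl group.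

In both reactions two bonds break, C10-C11 and C6-O8, and no new bond forms. O8-C11 rises to a double bond, and C11 leaves with its two oxygens as carbon dioxide. C10-C4, C10-C2, C7-C6 and C6-C5 gain double-bond character, and C2, C10, C4, C7, C6 and C5 make up the benzene ring of the second product.

The changed group stands directly on a reacting atom: C6 is the bridgehead at which C6-O8 breaks. In the second product, a benzyl alcohol, the group remains on C6, with C5 between it and C2, the ring carbon that bears the hydroxymethyl group.

Gaps of 1.0 kcal/mol or less are left uncalled; for either member a barrier is the height above the reactant at its lowest located minimum; all barriers here come from one level, B3LYP-D3(BJ)/def2-SVP, in the gas phase; no structure is optimised anew for the other kind of energy: geometries and harmonic frequencies are those of B3LYP-D3(BJ)/def2-SVP; the free energies are for 298.15 K, each molecule taken as an ideal gas at 1 atm.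

In electronic energy one finds a barrier of 10.2 kcal/mol for the phenyl member and of 14.7 kcal/mol for the trifluoromethyl member: the phenyl member has the lower barrier, by 4.5 kcal/mol.

In free energy the calculation gives 9.4 kcal/mol for the phenyl member and 12.8 kcal/mol for the trifluoromethyl member: the phenyl member has the lower barrier, by 3.4 kcal/mol.

The barriers move by -0.8 kcal/mol for the phenyl member and by -1.9 kcal/mol for the trifluoromethyl member between electronic energy and free energy; taken as the trifluoromethyl member's barrier less the phenyl member's, the gap is +4.5 kcal/mol in electronic energy and +3.4 kcal/mol in free energy, a move of 1.1 kcal/mol.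

For the 329 pairs counted in this class, which 247 reactions make up, the median size of a barrier's move is 1.9 kcal/mol, that of a gap's move 0.2 kcal/mol; 0.4 kcal/mol or less is the move of eight gaps in ten; the order that is called in electronic energy, in 129 pairs, stands in free energy in 103, is turned round in none and is too close to call in 26; this pair is among those counted.

If a further pair of this class is in question, the gap in free energy is usually found within 0.4 kcal/mol of the gap in electronic energy; a single barrier is another matter: its median move, 1.9 kcal/mol, is at least twice the gap's, 0.2 kcal/mol; the 0.4 kcal/mol comes from the spread of the gaps' moves and says nothing of the error of the harmonic treatment.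

The gap of this pair moves by 1.1 kcal/mol, which lies beyond the 0.4 kcal/mol that covers eight cases of ten; the pair's order holds: the phenyl member has the lower barrier in electronic energy and in free energy.

How often such an estimate holds was counted on some computed cases of the class; for further cases it may hold less often.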